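Which bonds have to be made and broken in `CC(=O)C1CC[C:8](=[O+:4][O-:9])CC1>>CC(=O)[C@H]1CC[C@@:8]2(CC1)[O:4][O:9]2`? C8-O9 forms, and C8-O4 drops to a single bond; the drawing shows no bond breaking outright.

As drawn, from left to right, this step is a closure of a carbonyl oxide to a dioxirane.

Read the left side with care. C8 is a carbon of a six-membered ring and is doubly bonded to O4, which carries a formal positive charge. O4 is bonded to O9, which carries a formal negative charge. The acetyl group stands on the ring carbon across from C8, and the drawing leaves it untouched. On the right the formal charges are gone, and C8 carries both oxygens, which stay bonded to each other. The product holds a three-membered ring beside the six-membered one, and the two rings share one carbon.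

The drawing tells what has to happen, but it names no cost. What has to be known? How high does the saddle point between these two structures lie? From which point on the reactant side is that height counted? And does the figure stay put when other methods are applied to the same geometries?

A height needs its terms fixed, and here the level is ωB97M-V/def2-TZVP//B3LYP-D3(BJ)/def2-SVP in the gas phase, the energies are given in electronic energy and a barrier is counted from the reactant at its lowest located minimum, unless something else is named. With those terms, the step faces a barrier of 19.9 kcal/mol in electronic energy above the reactant at its lowest located minimum at ωB97M-V/def2-TZVP//B3LYP-D3(BJ)/def2-SVP in the gas phase.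

Is that figure tied to its zero? The saddle point is the same structure whichever zero is taken; only the reference can move. The path itself begins in a minimum on the reactant side, a starting point of its own. Take that other zero, and the same saddle point carries a barrier of 18.6 kcal/mol in electronic energy above the minimum at the reactant end of the path at ωB97M-V/def2-TZVP//B3LYP-D3(BJ)/def2-SVP in the gas phase.

Then the method. A sceptic leaves the structures untouched and changes only what prices them. Does the barrier depend on that choice? With the saddle point and the minima on both sides kept as optimised at B3LYP-D3(BJ)/def2-SVP, the barrier in electronic energy above the reactant at its lowest located minimum in the gas phase comes to 23.5 kcal/mol at B3LYP-D3(BJ)/def2-SVP, 22.8 kcal/mol at PBE0-D3(BJ)/def2-TZVP, 24.6 kcal/mol at ωB97X-D/def2-SVP, 22.2 kcal/mol at ωB97X-D/def2-TZVP and 19.9 kcal/mol at ωB97M-V/def2-TZVP.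

How far does each of the next values stand from the first? For the first pairing, from B3LYP-D3(BJ)/def2-SVP to PBE0-D3(BJ)/def2-TZVP//B3LYP-D3(BJ)/def2-SVP the barrier, counted from the reactant at its lowest located minimum, moves by 0.7 kcal/mol: the two values count as about the same; both barriers are in electronic energy in the gas phase. In the second, from B3LYP-D3(BJ)/def2-SVP to ωB97X-D/def2-SVP//B3LYP-D3(BJ)/def2-SVP the barrier, counted from the reactant at its lowest located minimum, rises by 1.1 kcal/mol; both barriers are in electronic energy in the gas phase. Last, from B3LYP-D3(BJ)/def2-SVP to ωB97X-D/def2-TZVP//B3LYP-D3(BJ)/def2-SVP the barrier, counted from the reactant at its lowest located minimum, falls by 1.3 kcal/mol; both barriers are in electronic energy in the gas phase.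

Where does the step lead?

The step shows a -21.5 kcal/mol reaction energy in electronic energy between the minima at the two ends of the path at B3LYP-D3(BJ)/def2-SVP in the gas phase.

The path ends with a -26.2 kcal/mol reaction energy in electronic energy between the minima at the two ends of the path at ωB97M-V/def2-TZVP//B3LYP-D3(BJ)/def2-SVP in the gas phase.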